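`C[C:9]1=[CH:7][CH:5]=[CH:6]C1.FC(F)(F)[CH:1]=[O:3]`

Both dienes are built on a five-membered ring, and the reacting unit is the chain of carbons C9, C7, C5 and C6. In `C[C:9]1=[CH:7][CH:5]=[CH:6]C1` a methyl group sits on C9; in `COC(=O)C1=CC=CC1` a methoxycarbonyl group sits on that atom. The partner in both reactions is `[O:3]=[CH:1]C(F)(F)F`, whose carbonyl carbon C1 bears a trifluoromethyl group and whose oxygen is O3. The labelled reaction of the methyl member is `C[C:9]1=[CH:7][CH:5]=[CH:6]C1.FC(F)(F)[CH:1]=[O:3]>>C[C@@:9]12C[C@@H:6]([CH:5]=[CH:7]1)[O:3][C@H:1]2C(F)(F)F`. Two bonds form, C9-C1 and C6-O3. C1-O3 drops to a single bond, C7-C5 rises to a double bond, and C9-C7 and C5-C6 drop to single bonds. The varied group thus stands directly on an atom that gains a bond, while C6, at the other end of the diene, carries a hydrogen. Both transition states are endo, with the reacting atoms in a ring of six atoms.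

Several questions are open. How far does the exchange of methyl for methoxycarbonyl move the barrier? Does the change appear at C9-C1, on the substituted carbon, or at C6-O3, at the other end of the diene? What happens to the charges on the two diene ends, and where does each reaction end?

The level is ωB97M-V/def2-TZVP//B3LYP-D3(BJ)/def2-SVP in the gas phase and the energies are given in electronic energy, unless something else is named; a barrier is counted from the separated molecules. In the calculation, going from the methyl member to the methoxycarbonyl member raises the barrier in electronic energy above the separated molecules at ωB97M-V/def2-TZVP//B3LYP-D3(BJ)/def2-SVP in the gas phase by 1.6 kcal/mol, from 10.5 kcal/mol to 12.1 kcal/mol.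

Next come the two transition states, bond by bond. By bond order is meant the Wiberg bond order in the IAO basis, by charge the IAO charge, at B3LYP-D3(BJ)/def2-SVP. The bond to inspect at the start is C9-C1, on the atom that carries the group. What does the exchange do there? The two members are about the same in the C9-C1 distance, the charge on C1 and the charge on O3, all at the transition state. Attention then moves to C6-O3, the new bond at the other end of the diene. How long is it in each member? C6-O3 at the transition state of the methoxycarbonyl member, 2.04 Å, is shorter than that bond at the transition state of the methyl member, 2.10 Å. The two diene ends carry charges of their own: the charge on C9 at the transition state of the methyl member, 0.02 e, is more positive than that at the transition state of the methoxycarbonyl member, -0.06 e, and the charge on C6 at the transition state of the methoxycarbonyl member, 0.03 e, is more positive than that at the transition state of the methyl member, 0.00 e. As for the position along the path, the transition state is central in both members.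

Where does each step end? The products are `C[C@:9]12[CH:7]=[CH:5][C@H:6](C1)[O:3][C@H:1]2C(F)(F)F` for methyl and `COC(=O)[C@:9]12[CH:7]=[CH:5][C@H:6](C1)[O:3][C@H:1]2C(F)(F)F` for methoxycarbonyl, each holding C9-C1 and C6-O3 as new bonds. For the overall step, the reaction energy in electronic energy between the separate, relaxed molecules of the two sides at ωB97M-V/def2-TZVP//B3LYP-D3(BJ)/def2-SVP in the gas phase for the methoxycarbonyl member, -16.2 kcal/mol, is higher than that for the methyl member, -19.9 kcal/mol. The barriers can also be read at the level used for the geometries, where the barrier in electronic energy above the separated molecules at B3LYP-D3(BJ)/def2-SVP in the gas phase for the methyl member, 6.1 kcal/mol, is lower than that for the methoxycarbonyl member, 8.2 kcal/mol.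

Does the C6-O3 distance at the transition state go along with the barrier in this pair? In this pair the lower barrier in electronic energy above the separated molecules at ωB97M-V/def2-TZVP//B3LYP-D3(BJ)/def2-SVP in the gas phase goes with the longer C6-O3 distance at the transition state.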